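`O=C(C(F)(F)F)[C:6]1=[CH:5][CH:8]=[CH:7][CH2:1][S:3]1`

A: Start with the drawing. The ring has six atoms: S3, C1, C7, C8, C5 and C6. S3 is bonded to C1 and to C6. C1 is a methylene carbon and carries only hydrogens besides its ring neighbours. C6 carries the trifluoroacetyl group and has a double bond to C5, and C7 and C8 share the other ring double bond.

B: And what does the step do to that ring?

A: Here it is as drawn: `O=C(C(F)(F)F)[C:6]1=[CH:5][CH:8]=[CH:7][CH2:1][S:3]1>>O=C(C(F)(F)F)[C:6](/[CH:5]=[CH:8]\[CH:7]=[CH2:1])=[S:3]`.

B: What class of step is that?

A: As drawn, from left to right, this step is a six-electron ring opening of a 2H-thiopyran, in which the bond from sulfur to the saturated ring carbon breaks, to an open-chain thiocarbonyl compound with a cis middle double bond.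

B: Name the bonds by their labels.

A: S3-C1 breaks. S3-C6, C1-C7 and C8-C5 each rise to a double bond. C7-C8 and C5-C6 each drop to a single bond.

B: What would one expect from the structures alone, with no computer at hand?

A: The forecaster reasoned that S3-C1 was a weak, long bond that would be cheap to stretch. It expected the new thiocarbonyl to be a poor pi bond and the open chain to have little driving force behind it. The forecaster expected the open chain to lie above the ring.

B: And where would that put the saddle point?

A: The forecaster concluded that the transition state would be late, pushed toward the product side by that balance. It reasoned that the weak bond and the slight driving force would together fix the barrier height. Bond breaking and pi reorganization should be inseparable, and the forecaster inferred a single concerted stage with no intermediate or shoulder.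

B: Then let us walk the path with S3-C1 in view. What are the terms?

A: The setting, unless another is named: electronic energy, B3LYP-D3(BJ)/def2-SVP, the gas phase, with a barrier measured from the minimum at the reactant end of the path. By bond order is meant the Wiberg bond order in the IAO basis.

B: Begin with S3-C1.

A: 5% of the way along the stretch of the path in which the bonds change, the electronic energy at B3LYP-D3(BJ)/def2-SVP in the gas phase lies 9.5 kcal/mol above the minimum at the reactant end of the path; S3-C1 measures 1.95 Å (bond order 0.93).

B: Where does the transition state lie?

A: The transition state comes at 70% of the stretch of the path in which the bonds change. The blind forecast that the transition state would be late holds: judged by how far the bond change has come at the transition state, 76% (under 40% early, over 60% late), the transition state is late; the per cent of the stretch says where it lies on the way, which is another measure.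

B: Where does S3-C1 stand further on?

A: 75% of the way along the stretch of the path in which the bonds change, the electronic energy at B3LYP-D3(BJ)/def2-SVP in the gas phase lies 26.4 kcal/mol above the minimum at the reactant end of the path; S3-C1 measures 2.67 Å (bond order 0.26). At 75% of that stretch the path is not yet at its end: the energy there lies 2.7 kcal/mol above the minimum at the product end of the path. The step has a 23.7 kcal/mol reaction energy in electronic energy between the minima at the two ends of the path at B3LYP-D3(BJ)/def2-SVP in the gas phase.

B: How high is the barrier?

A: The calculation reaches a barrier that comes to 33.3 kcal/mol in electronic energy above the minimum at the reactant end of the path at ωB97M-V/def2-TZVP//B3LYP-D3(BJ)/def2-SVP in the gas phase. Beside it stands a barrier that comes to 26.4 kcal/mol in electronic energy above the minimum at the reactant end of the path at B3LYP-D3(BJ)/def2-SVP in the gas phase. The blind forecast of 30.0 kcal/mol for the barrier in electronic energy above the minimum at the reactant end of the path at B3LYP-D3(BJ)/def2-SVP in the gas phase turned out 3.6 kcal/mol too high.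

B: And the shape of the path?

A: The blind forecast that the path would run in one stage holds: the path has a single stage.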